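The bonds to make in `C/[N+:4]([CH2-:8])=[CH:1]/[C:3](C)=O.CO[C:2](C)=[CH2:6]>>CO[C@:2]1(C)[C@@H:1]([C:3](C)=O)[N:4](C)[CH2:8][CH2:6]1` are C1-C2 and C8-C6, and C2-C6 and C1-N4 each drop to a single bond. The step drawn here, read from left to right, is a 1,3-dipolar cycloaddition of an azomethine ylide to an alkene. Nothing drawn has to break. In the ylide, C8 is a methylene end with the formal negative charge, and N4 has the formal positive charge, a methyl group and a double bond to C1. C1 carries one hydrogen and an acetyl group, attached through C3. The alkene partner is an enol ether: C2 bears a methoxy group and a methyl group, and C6 is its unsubstituted methylene end. The transition state of this step is exo, with methyl as the reference group on the alkene, and s-cis at the carbonyl group on C1. The product has a new five-membered ring of N4, C1, C2, C6 and C8, and it has no formal charges. C2 is now a quaternary stereocentre holding methoxy and methyl, and C1 is a stereocentre holding hydrogen and the acetyl group. Counted from the separated molecules: electronic energies, gas phase, geometries from B3LYP-D3(BJ)/def2-SVP throughout. From M06-2X/def2-TZVP to ωB97M-V/def2-TZVP this step's barrier goes from 9.8 kcal/mol to 10.0 kcal/mol: by +0.2 kcal/mol. In its class 170 steps are computed alike, median move -0.3 kcal/mol; eight of ten of those steps lie between -0.8 kcal/mol and +0.1 kcal/mol: this step lies over the upper end of that span. At -0.3 kcal/mol the class's median move adds little, so the allowance matters most; for a next step computed alike expect the barrier at ωB97M-V/def2-TZVP within 0.5 kcal/mol of its barrier at M06-2X/def2-TZVP plus the class's median: of the steps counted, eight of ten or more bear that out. Left as they are, this step's two barriers are 0.2 kcal/mol apart; adding the median gives 9.5 kcal/mol and leaves 0.5 kcal/mol: within the allowance; on this step the median added makes the miss larger, not smaller; the allowance is the longer of the span's two sides from the median, so a step beyond the end nearer the median can still lie within the allowance. This step belongs to the 170 steps counted.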